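Read off the drawings before anything else. `Clc1ccc([CH:9]=[N+:7]=[N-:6])cc1.C[C:4]#[CH:5]>>C[C:4]1=[CH:5][C@H:9](c2ccc(Cl)cc2)[N:7]=[N:6]1` carries a 4-chlorophenyl group on C9, and `COC(=O)[CH:9]=[N+:7]=[N-:6].C[C:4]#[CH:5]>>COC(=O)[C@H:9]1[N:7]=[N:6][C:4](C)=[CH:5]1` carries a methoxycarbonyl group on that atom. C9 is the diazo carbon, bonded to N7, and N7 is bonded to the terminal N6. The alkyne is `[CH:5]#[C:4]C` in both, with C5 as its terminal carbon and the methyl group on C4. The changed group stands directly on an atom that gains a bond. C9-C5 forms, and N6-C4 forms in the same step. C9-N7 drops to a single bond, C4-C5 drops from a triple to a double bond, and the product ring has five atoms: C9, N7, N6, C4 and C5.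

The forecaster pictured the filled orbital of the diazo compound meeting the empty orbital of the alkyne, and it reasoned that a more nucleophilic C9 would react faster. The forecaster argued that the 4-chlorophenyl group would leave C9 electron-rich. The methoxycarbonyl group should delocalize density from C9 into the carbonyl, and that should lower the filled orbital. The forecaster reasoned that the stabilization by the ester would be partly given up at the transition state, and that twisting the aryl ring would cost less. The forecaster expected the 4-chlorophenyl member to have the lower barrier, and it guessed a size for the gap.

Energies are given in electronic energy at ωB97M-V/def2-TZVP//B3LYP-D3(BJ)/def2-SVP in the gas phase and a barrier is counted from the separated molecules, unless something else is named. Which member sits where: the blind forecast that the 4-chlorophenyl member would have the lower barrier holds: the barrier in electronic energy above the separated molecules at ωB97M-V/def2-TZVP//B3LYP-D3(BJ)/def2-SVP in the gas phase for the 4-chlorophenyl member, 17.5 kcal/mol, is lower than that for the methoxycarbonyl member, 20.2 kcal/mol. The blind forecast of 3.0 kcal/mol for the gap by which the 4-chlorophenyl member would lie below the other, both barriers taken in electronic energy above the separated molecules at ωB97M-V/def2-TZVP//B3LYP-D3(BJ)/def2-SVP in the gas phase, came out 0.3 kcal/mol too large, which counts as a hit. Member against member in the calculation, the barrier in electronic energy above the separated molecules at ωB97M-V/def2-TZVP//B3LYP-D3(BJ)/def2-SVP in the gas phase of the 4-chlorophenyl member lies 2.7 kcal/mol below that of the methoxycarbonyl member.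

Next, each transition state, one atom and one bond at a time. The bond orders are of Wiberg's kind, in the IAO basis and the charges are IAO charges, at B3LYP-D3(BJ)/def2-SVP. The methoxycarbonyl transition state is s-trans: the carbonyl oxygen lies on the side of its bond to C9 away from the double bond C9-N7. The transition state is early in both members. The bonds to ask about are C9-C5, at the atom that carries the group, and then N6-C4. The two members are about the same in the mean share of their change in bond order that the two forming bonds have made, the charge on C5, the charge on C4 and the synchronicity, all at the transition state.

Now the two ends of the diazo unit. On C9, the charge on C9 at the transition state of the methoxycarbonyl member, -0.17 e, is more negative than that at the transition state of the 4-chlorophenyl member, -0.12 e. On N6, the charge on N6 at the transition state of the methoxycarbonyl member, -0.07 e, is more positive than that at the transition state of the 4-chlorophenyl member, -0.10 e.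

Where the step ends: the reaction energy in electronic energy between the separate, relaxed molecules of the two sides at ωB97M-V/def2-TZVP//B3LYP-D3(BJ)/def2-SVP in the gas phase for the methoxycarbonyl member, -47.9 kcal/mol, is higher than that for the 4-chlorophenyl member, -52.7 kcal/mol. Last check on the barriers: the barrier in electronic energy above the separated molecules at B3LYP-D3(BJ)/def2-SVP in the gas phase for the methoxycarbonyl member, 16.4 kcal/mol, is higher than that for the 4-chlorophenyl member, 14.1 kcal/mol.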